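I begin with the drawing. The step is `COC(OC)[C:2]1([C:9](=[O:4])[N-:5][Cl:1])CC1>>COC(OC)[C:2]1([N:5]=[C:9]=[O:4])CC1.[Cl-:1]`. The left side carries a three-membered carbon ring. C2 is a member of that ring. C2 also bears a carbon with two methoxy groups, and it bears C9. C9 is a carbonyl carbon with O4 on it. N5 sits on C9, holds the formal negative charge and bears Cl1. On the right, N5 sits on C2, C9 stands between N5 and O4, and the chlorine has left as chloride.

The step drawn here, read from left to right, is a Hofmann rearrangement of an N-haloamide anion to an isocyanate and a halide ion.

I list the changes. C2-N5 forms. C2-C9 breaks. N5-Cl1 breaks. C9-N5 rises to a double bond. Does N5-Cl1 go ahead of the shift of C2, or with it? How long is each of these bonds at the saddle point?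

I note the two bonds that must break as my baseline: C2-C9 at 1.54 Å at the reactant end of the path and N5-Cl1 at 1.81 Å. The optimised transition state has C2-N5 at 2.00 Å and C2-C9 at 1.66 Å and N5-Cl1 at 2.43 Å at the transition state.

Now I want the progress of each bond. The charges are IAO charges and the bond orders are of Wiberg's kind, in the IAO basis, at B3LYP-D3(BJ)/ma-def2-SVP (with p functions on hydrogen). N5-Cl1 stands at 66% of its change in bond order at the transition state. At the ring carbon, C2-N5 stands at 29% of its change in bond order, and C2-C9 stands at 32% of its change in bond order. C2-C9 and C2-N5 are about equally far along at the transition state. On the sequence, along the path N5-Cl1 changes before C2-N5, and along the path N5-Cl1 changes before C2-C9.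

Which atom takes up the electrons as the chlorine goes? I compare -0.13 e on Cl1 at the reactant end of the path with -0.73 e on Cl1 at the transition state.

Does the path split into separate stages? The path has a single stage. Where does the saddle point lie between the two ends? The saddle point is central.

Only now do I ask about energy. Unless the sentence names something else, read every energy as enthalpy at ωB97M-V/def2-TZVP on geometries from B3LYP-D3(BJ)/ma-def2-SVP (with p functions on hydrogen) in a conductor-like polarizable continuum model of water and every barrier as measured from the reactant at its lowest located minimum; the geometries were optimised in that medium too. The climb comes out as a 20.8 kcal/mol barrier in enthalpy above the reactant at its lowest located minimum at ωB97M-V/def2-TZVP//B3LYP-D3(BJ)/ma-def2-SVP (with p functions on hydrogen) in a conductor-like polarizable continuum model of water. Where does the step end? The calculation places it at a -35.8 kcal/mol reaction energy in enthalpy between the separate, relaxed molecules of the two sides at ωB97M-V/def2-TZVP//B3LYP-D3(BJ)/ma-def2-SVP (with p functions on hydrogen) in a conductor-like polarizable continuum model of water.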